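Question: for the ring closure `[H]/[N:5]=[C:7](O)\[C:2](N)=[CH:8]\O>>N[C:2]1=[C:7](O)[NH:5][CH:8]1O`, how high is the barrier, and how does that number move when the level of theory is changed on the same set of optimised structures?

Answer. Start with the groups on the reacting atoms of `[H]/[N:5]=[C:7](O)\[C:2](N)=[CH:8]\O`. N5 is an imine nitrogen that carries one hydrogen and is doubly bonded to C7. C7 bears a hydroxyl group and is singly bonded to C2. C2 bears an amino group and is doubly bonded to C8, and C8 carries one hydrogen and a hydroxyl group. The four atoms N5, C7, C2 and C8 make a chain with a double bond at each end, and N5 and C8 are its two termini.

In the product `N[C:2]1=[C:7](O)[NH:5][CH:8]1O` the termini are joined: C8-N5 forms. C2-C8 drops to a single bond, C7-C2 rises to a double bond, and C7-N5 drops to a single bond. No atom or group leaves, and N5 keeps its hydrogen. At the saddle point the reacting atoms form a ring of four atoms.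

The saddle point and the minima on both sides of it were optimised at B3LYP-D3(BJ)/def2-SVP in the gas phase; each other level is a single point on those structures. As a convention, unless something else is named, an energy here is an electronic energy at B3LYP-D3(BJ)/def2-SVP in the gas phase, and a barrier is counted from the minimum at the reactant end of the path.

How high is the climb at the level of the geometries? The calculation gives a barrier of 49.1 kcal/mol in electronic energy above the minimum at the reactant end of the path at B3LYP-D3(BJ)/def2-SVP in the gas phase. Where does the product end lie? The calculation gives a reaction energy of 27.2 kcal/mol in electronic energy between the minima at the two ends of the path at B3LYP-D3(BJ)/def2-SVP in the gas phase.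

What remains when the same functional is taken bare of its dispersion term? The calculation then gives a barrier of 48.8 kcal/mol in electronic energy above the minimum at the reactant end of the path at B3LYP/def2-SVP//B3LYP-D3(BJ)/def2-SVP in the gas phase, along with a reaction energy of 26.4 kcal/mol in electronic energy between the minima at the two ends of the path at B3LYP/def2-SVP//B3LYP-D3(BJ)/def2-SVP in the gas phase. As for the term itself, at B3LYP-D3(BJ)/def2-SVP, in electronic energy, the D3(BJ) dispersion term moves the barrier, counted from the minimum at the reactant end of the path, by 0.3 kcal/mol, which counts as about the same.

What does the other functional, with its other basis set, make of the same step? Here the calculation gives a barrier of 50.8 kcal/mol in electronic energy above the minimum at the reactant end of the path at M06-2X/def2-TZVP//B3LYP-D3(BJ)/def2-SVP in the gas phase, along with a reaction energy of 24.2 kcal/mol in electronic energy between the minima at the two ends of the path at M06-2X/def2-TZVP//B3LYP-D3(BJ)/def2-SVP in the gas phase. Set against the level of the geometries, going from B3LYP-D3(BJ)/def2-SVP to M06-2X/def2-TZVP//B3LYP-D3(BJ)/def2-SVP, in electronic energy in the gas phase, raises the barrier, counted from the minimum at the reactant end of the path, by 1.7 kcal/mol.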